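In the reaction `c1cncc(-[c:1]2nc[cH:4][n:6][n:9]2)c1.COC[C:3]#[CH:2]>>COC[c:3]1[c:1](-c2cccnc2)nc[cH:4][cH:2]1.[N:6]#[N:9]`, a pyridine ring sits on C1, a methoxymethyl group sits on C3, and C4 and C2 each carry one hydrogen. The step drawn here, read from left to right, is a Diels-Alder reaction of a triazine or pyridazine with an alkyne in which dinitrogen leaves in the same kinetic step. From the saddle point the path followed at this level leads down to the aromatic ring and dinitrogen and passes the bicyclic adduct's geometry without stopping at a minimum.

The first reactant, `c1cncc(-[c:1]2nc[cH:4][n:6][n:9]2)c1`, consists of two six-membered rings linked by a single carbon-carbon bond. One ring is a pyridine, attached through a carbon one atom removed from its nitrogen. The other is the triazine, whose ring runs from C1 through an unlabelled nitrogen, an unlabelled methine carbon, C4, N6 and N9 back to C1. C1 has N9 and the unlabelled nitrogen as its ring neighbours, and C4 stands between N6 and the methine carbon. The second reactant, `[CH:2]#[C:3]COC`, is a terminal alkyne: a triple bond joins C3 and C2, and the methylene carbon on C3 is bonded to the oxygen of a methyl ether. Two molecules stand on the product side. The larger, `COC[c:3]1[cH:2][cH:4]cn[c:1]1-c1cccnc1`, is a bipyridine: two six-membered rings, each with one nitrogen, linked by a single bond. Its new ring runs through C1, C3, C2, C4, the methine carbon and the unlabelled nitrogen. C1-C3 and C4-C2 are new bonds, while C1-N9 and N6-C4 are lost. C3-C2 is now a ring bond of the pyridine. The pyridine ring on C1 and the methoxymethyl group on C3 stand on neighbouring atoms of the new ring. N6 and N9 leave as `N#N`, dinitrogen, with a triple bond between them.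

One set of geometries, optimised at B3LYP-D3(BJ)/def2-SVP, serves both levels; the energies are electronic, in the gas phase; by reaction energy is meant the difference between the separate, relaxed molecules of the two sides. This step's reaction energy reads -97.4 kcal/mol at B3LYP-D3(BJ)/def2-SVP and -99.2 kcal/mol at ωB97M-V/def2-TZVP; the shift is -1.8 kcal/mol. Among the 296 steps counted for this class, the shift has its median at -1.8 kcal/mol; -2.9 kcal/mol to -1.0 kcal/mol holds eight of ten; among those counted, this step lies inside that span. As to a further step of the class, take 1.8 kcal/mol off its reaction energy at B3LYP-D3(BJ)/def2-SVP to estimate the one at ωB97M-V/def2-TZVP; 1.1 kcal/mol is the margin, that span's farthest reach from its median; what the margin covers is the shift's spread among the counted steps, not the error of either level; a margin of more than half the median (1.1 kcal/mol on 1.8 kcal/mol) leaves the sign of the shift settled in eight cases of ten and its size open between -2.9 kcal/mol and -1.0 kcal/mol: what carries over is which way, not how far. Worked on this step, -97.4 kcal/mol less 1.8 kcal/mol makes -99.2 kcal/mol: the value at ωB97M-V/def2-TZVP, to the tenth; taken over unchanged, the value at B3LYP-D3(BJ)/def2-SVP would lie 1.8 kcal/mol from the one at ωB97M-V/def2-TZVP.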